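What happens, bond by bond, when these two molecules react?

Good question. Let us begin with the drawing and read it slowly: `C/[N+:9]([CH2-:8])=[CH:5]/[C:7](C)=O.N#CC[CH:4]=[CH2:2]>>C[N:9]1[CH2:8][C@H:4](CC#N)[CH2:2][C@@H:5]1[C:7](C)=O`.

In the first molecule the nitrogen N9 carries a positive formal charge and a methyl group. Next to it stands C8, a methylene end with a negative formal charge. On its other side N9 is double-bonded to C5, and C5 holds one hydrogen and the carbonyl carbon C7, which belongs to a ketone with a methyl group on it. In the second molecule the double bond runs between C2 and C4. C2 is a terminal methylene end, and C4 carries one hydrogen and a cyanomethyl group, that is, a methylene with the cyano group on it.

Now turn to the right-hand side of the drawing. The product holds a five-membered ring of one nitrogen and four carbons. Walking round that ring from N9 you meet C8, C4, C2 and C5, and then N9 again. The methyl group stays on N9, the cyanomethyl group stays on C4, and the ketone stays on C5. Two bonds form: C5-C2 and C8-C4. C2-C4 and C5-N9 each drop to a single bond. The formal charges of the first molecule are gone in the product as drawn.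

As drawn, from left to right, this step is a 1,3-dipolar cycloaddition of an azomethine ylide to an alkene.

The path told here runs through the exo transition state, with the ketone's carbonyl group s-cis to the C5-N9 double bond.

Three things stay open. Where along the path does the transition state lie? How high does it stand? Do the two new bonds change together or one after the other? Let us walk the path from the reactant end and take these as they come.

Two conventions are needed for that walk. Unless something else is named, an energy here is an electronic energy at B3LYP-D3(BJ)/def2-SVP in the gas phase, and a barrier is counted from the complex of the two partners. Bond orders are Wiberg bond orders in the IAO basis.

Put your eye on the two gaps between the partners, C5-C2 and C8-C4, and on the energy beside them. 3% into the stretch of the path in which the bonds change, the electronic energy at B3LYP-D3(BJ)/def2-SVP in the gas phase stands at 2.9 kcal/mol above the complex of the two partners; C5-C2 is 2.80 Å long (bond order 0.07), C8-C4 is 2.73 Å long (0.08).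

Now look for the top of the climb. The transition state lies at 38% of the stretch of the path in which the bonds change. Judged by how far the bond changes have come, the transition state is early.

How high is that top? The climb comes out as a barrier of 7.2 kcal/mol in electronic energy above the complex of the two partners at B3LYP-D3(BJ)/def2-SVP in the gas phase. Beside it stands a barrier of 9.4 kcal/mol in electronic energy above the complex of the two partners at ωB97M-V/def2-TZVP//B3LYP-D3(BJ)/def2-SVP in the gas phase.

And the two new bonds, do they change together or one after the other? Along the path the bonds change in one stage. C5-C2 reaches half of its change at 59% of the stretch of the path in which the bonds change, and C8-C4 reaches half of its change at 48% of that stretch.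

Now put your eye on the same two gaps at the top of the climb. 38% into the stretch of the path in which the bonds change, the electronic energy at B3LYP-D3(BJ)/def2-SVP in the gas phase stands at 7.2 kcal/mol above the complex of the two partners; C5-C2 is 2.47 Å long (bond order 0.25), C8-C4 is 2.26 Å long (0.34).

At 38% of that stretch the path is not yet at its end: the energy there lies 50.8 kcal/mol above the minimum at the product end of the path. The calculation gives a -43.6 kcal/mol reaction energy in electronic energy between the minima at the two ends of the path at B3LYP-D3(BJ)/def2-SVP in the gas phase.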